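`C[C:3]#[CH:2].c1cc([S:9][OH:7])ccn1>>C/[CH:3]=[CH:2]/[S@:9](c1ccncc1)=[O:7]`

`C[C:3]#[CH:2].C1CC1[S:9][OH:7]>>C/[CH:3]=[CH:2]/[S@:9](C1CC1)=[O:7]`

One class holds both reactions shown: taken from left to right as drawn, either one is a syn addition of a sulfenic acid to an alkyne over five centres, giving the vinyl sulfoxide.

One group separates these two drawings: the group on S9, which is 4-pyridyl in the 4-pyridyl member and cyclopropyl in the cyclopropyl member. On the left-hand side of each reaction stand two molecules. One is the same alkyne in both, with a terminal carbon C2 that carries a hydrogen and an inner carbon C3 that carries a methyl group. The other is the sulfenic acid, in which S9 is bonded to O7 and O7 carries H7. On the right-hand side stands one molecule, the vinyl sulfoxide. Two bonds are new there: C3-H7 and C2-S9. One bond is gone: O7-H7. The C3-C2 link is drawn triple on the left and double on the right, and the sulfur-oxygen link is drawn single on the left and double on the right. The changed group is bonded directly to S9 on both sides, so it sits on an atom whose bonds change. In the 4-pyridyl member it is a six-membered ring with one nitrogen, joined to S9 through the ring carbon opposite that nitrogen. In the cyclopropyl member it is a three-membered carbon ring, joined to S9 through one of its carbons.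

Either member's reaction energy is a difference between the separate, relaxed molecules of the two sides: right-hand side less left-hand side; neither the level nor the medium changes: each number is a reaction energy at B3LYP-D3(BJ)/def2-SVP in the gas phase; the same structures, optimised at B3LYP-D3(BJ)/def2-SVP, are used for both kinds of energy, and the harmonic frequencies come from that level; two reaction energies within 1.0 kcal/mol of each other are too close to call; otherwise the more negative one is named as the lower; free energy is meant at 298.15 K, with each molecule as an ideal gas at 1 atm; both reactions join two molecules into one; the entropy lost with the free motion of two molecules enters only the free energy, with a plus sign.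

For the reaction energy in electronic energy the calculation returns -21.5 kcal/mol for the 4-pyridyl member and -26.3 kcal/mol for the cyclopropyl member; the difference comes to 4.8 kcal/mol, and the lower value belongs to the cyclopropyl member.

In free energy the 4-pyridyl member shows a reaction energy of -7.6 kcal/mol, the cyclopropyl member one of -11.9 kcal/mol; the difference comes to 4.3 kcal/mol, and the lower value belongs to the cyclopropyl member.

The difference, the cyclopropyl member's reaction energy less the 4-pyridyl member's, is itself a reaction energy: that of a formal exchange, the cyclopropyl member's reaction run forwards and the 4-pyridyl member's run backwards.

From electronic energy to free energy, +13.9 kcal/mol is the shift of the 4-pyridyl member's reaction energy and +14.4 kcal/mol that of the cyclopropyl member's; the difference between the two changes by 0.5 kcal/mol, from -4.8 kcal/mol to -4.3 kcal/mol.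

For 279 counted pairs from 200 reactions of the class, this change of the kind of energy shifts a reaction energy by 14.5 kcal/mol and the difference within a pair by 0.4 kcal/mol, median sizes; in eight pairs out of ten the difference changes by at most 0.7 kcal/mol; a lower member can be named in electronic energy in 191 pairs: in free energy the same member is lower in 178, the other in none, and the call is too close in 13; this pair was itself counted for the class.

For one more pair from the class, carry the difference in electronic energy over unchanged; eight times out of ten the difference in free energy lies within 0.7 kcal/mol of that; in 178 of the 191 ranked pairs the lower member stays the same; a difference changes by 0.4 kcal/mol in the median, a reaction energy on its own shifts by 14.5 kcal/mol: at least twice as much; the 0.7 kcal/mol reflects how the differences scatter, not how accurate the harmonic treatment is.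

Held against that rule, this pair's difference changes by 0.5 kcal/mol, within the rule's 0.7 kcal/mol; the ranking is the same both times: the cyclopropyl member lies lower in electronic energy and in free energy.

How often such an estimate holds was counted on some computed cases of the class; for further cases it may hold less often.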